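`CC(C)C[C@H:3]1[CH:4]=[CH:6][CH2:8][S@:9](=O)[O:5]1>>CC(C)C/[CH:3]=[CH:4]/[CH:6]=[CH2:8].O=[S:9]=[O:5]`

`O=[N+]([O-])c1cccc([C@H:3]2[CH:4]=[CH:6][CH2:8][S@:9](=O)[O:5]2)c1>>O=[N+]([O-])c1cccc(/[CH:3]=[CH:4]/[CH:6]=[CH2:8])c1.O=[S:9]=[O:5]`

The pair shown is made of two reactions of a single class: from left to right as drawn, a retro-hetero-Diels-Alder loss of sulfur dioxide from a sultine to a diene each time.

The single change between the two structures is the group on C3: an isobutyl group in the isobutyl member, a 3-nitrophenyl group in the 3-nitrophenyl member. On the left-hand side of each reaction stands one molecule, a six-membered sultine ring running C3, C4, C6, C8, S9, O5 and back to C3, with a double bond between C4 and C6 and an exocyclic oxygen on S9. The right-hand side holds two molecules: an open-chain diene built from C3, C4, C6 and C8, and sulfur dioxide, made of S9, O5 and the exocyclic oxygen. Two bonds of the ring are gone on the right-hand side: C8-S9 breaks and C3-O5 breaks. C8-C6 rises to a double bond, C4-C3 rises to a double bond and O5-S9 rises to a double bond, while C6-C4 drops to a single bond. The new C4-C3 double bond is drawn trans. On the left-hand side the changed group is bonded directly to C3, the stereocentre that carries O5; on the right-hand side it is bonded directly to C3 as a diene end, and C8 is the unsubstituted end. In the isobutyl member a methylene carbon joins C3, and the branch point stands one atom beyond it. In the 3-nitrophenyl member a carbon of the benzene ring joins C3, and the nitro group stands at the meta position of that ring, on no atom whose bonds change.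

Which member has the lower, that is the more negative, reaction energy is said only for differences above 1.0 kcal/mol; a reaction energy is, for both members, the difference between the separate, relaxed molecules of the two sides, left-hand side subtracted from right-hand side; reactants and products keep their gas-phase structures, and the solvent model is applied to these in a single-point calculation; what is compared throughout is the electronic reaction energy at B3LYP-D3(BJ)/def2-SVP.

The isobutyl member has a reaction energy of 12.0 kcal/mol in the gas phase, the 3-nitrophenyl member one of 9.3 kcal/mol: the 3-nitrophenyl member is lower in reaction energy by 2.7 kcal/mol.

For the reaction energy in a conductor-like polarizable continuum model of acetonitrile the calculation returns 13.6 kcal/mol for the isobutyl member and 9.9 kcal/mol for the 3-nitrophenyl member; the two differ by 3.7 kcal/mol, with the 3-nitrophenyl member the lower.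

The 3-nitrophenyl member's reaction energy less the isobutyl member's equals the energy of an exchange on paper, in which the 3-nitrophenyl member's reaction runs forwards and the isobutyl member's backwards.

Between the gas phase and the conductor-like model of acetonitrile the shifts in reaction energy are +1.6 kcal/mol for the isobutyl member, +0.6 kcal/mol for the 3-nitrophenyl member; the difference reads -2.7 kcal/mol in the gas phase and -3.7 kcal/mol in the conductor-like model of acetonitrile and so changes by 1.0 kcal/mol.

For 240 pairs from 221 reactions of the class, by size, reaction energies shift by 0.6 kcal/mol in the median and differences change by 0.3 kcal/mol; eight in ten differences change by no more than 0.7 kcal/mol; for the 132 pairs that can be ranked in the gas phase, the ranking in the conductor-like model of acetonitrile is the same in 120, reversed in none and too close to call in 12; that count includes this pair.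

For a pair of the class that was not counted, no correction is applied: the difference in the gas phase is taken over in the conductor-like model of acetonitrile, and eight times out of ten that misses by 0.7 kcal/mol or less; in 120 of the 132 ranked pairs the lower member stays the same; the 0.3 kcal/mol of a difference compares with 0.6 kcal/mol for a reaction energy on its own: at least double; agreement between the two settings is counted; the accuracy of the continuum model is a separate matter.

This pair's own difference changes by 1.0 kcal/mol between the two settings, outside the rule's 0.7 kcal/mol; the ranking is the same both times: the 3-nitrophenyl member lies lower in the gas phase and in the conductor-like model of acetonitrile.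

How often such an estimate holds was counted on some computed cases of the class; for further cases it may hold less often.

The def2-SVP basis is too small for the bonds of oxidised sulfur. With the geometries unchanged, a better level, ωB97M-V/def2-TZVP, gives gas-phase reaction energies of +6.5 kcal/mol for the isobutyl member and +6.1 kcal/mol for the 3-nitrophenyl member. By those values the two reaction energies are too close to rank.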